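`[H]/N=[CH:7]\[CH:2]=N/[H].N[OH:4]`

Four bonds to track, H4-C2, O4-C7, O4-H4 and C2-C7, in `[H]/N=[CH:7]\[CH:2]=N/[H].N[OH:4]>>N=[CH2:2].[H]/N=[CH:7]\[O:4]N`. A carbon-hydrogen bond forms, a carbon-oxygen bond forms, a carbon-carbon bond breaks and a hydrogen-oxygen bond breaks: this pattern the step shares with the other members of its class, steps that start from two molecules, all from a public data set, all recomputed alike. The sorting looks at the changing bonds and at which of them share an atom, at nothing beyond in the molecules; the members hold up to 10 non-hydrogen atoms.

The diimine `[H]/N=[CH:7]\[CH:2]=N/[H]` is an open chain of four heavy atoms: nitrogen, C7, C2, nitrogen. C2 and C7 are joined by a single bond, and each of these carbons bears one hydrogen and a double bond to a nitrogen that carries one hydrogen of its own. Its partner is hydroxylamine `N[OH:4]`, where O4 bears H4 and an amino group. Both reactants are neutral as drawn. On the diimine side, C2-C7 breaks, and this is the one carbon-carbon bond in the molecule. On the hydroxylamine side, O4-H4 breaks. H4-C2 forms and O4-C7 forms, which gives one carbon the hydrogen and the other the oxygen. At the saddle point the reacting atoms form a ring of four atoms: O4, H4, C2 and C7. New in the products: C2 now bears two hydrogens in methanimine `C=N`, and in `[H]/N=[CH:7]\[O:4]N` O4 links C7 to the amino nitrogen.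

Gas phase, electronic energies, barriers from the separated molecules; the geometries come from B3LYP-D3(BJ)/def2-SVP. From B3LYP-D3(BJ)/def2-SVP to ωB97M-V/def2-TZVP this step's barrier goes from 74.6 kcal/mol to 84.6 kcal/mol: by +10.0 kcal/mol. The 69 steps of its class computed alike show +8.8 kcal/mol in the median for that change, eight of ten between +6.8 kcal/mol and +10.3 kcal/mol: this step lies inside that span. A next step of this class computed alike: its barrier at B3LYP-D3(BJ)/def2-SVP plus the class's median, give or take 2.0 kcal/mol, is what to expect at ωB97M-V/def2-TZVP: it held in eight of ten or more of these steps. Left as it stands, this step's 74.6 kcal/mol at B3LYP-D3(BJ)/def2-SVP lies 10.0 kcal/mol from its barrier at ωB97M-V/def2-TZVP; once the median is added the distance is 1.2 kcal/mol (the sum: 83.4 kcal/mol): within the allowance. This step belongs to the 69 steps counted.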